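Two bonds have to break in `O=[S@:9]1[CH2:8][CH:4]=[CH:5][C@H:3](c2ccc(Br)cc2)[O:2]1>>O=[S:9]=[O:2].Brc1ccc(/[CH:3]=[CH:5]/[CH:4]=[CH2:8])cc1`: C8-S9 and C3-O2. As drawn, from left to right, this step is a retro-hetero-Diels-Alder loss of sulfur dioxide from a sultine to a diene. The six-membered ring of the sultine runs through S9, O2, C3, C5, C4 and C8, with the bromophenyl group on C3 and a further oxygen on S9. Across the step, C8-C4 and C5-C3 rise to double bonds, C4-C5 drops to a single bond and O2-S9 rises to a double bond.

How high is the saddle point between these two ends? Is that height a single number, or does it move with the kind of energy, the level of theory and the medium?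

The level is ωB97M-V/def2-TZVP//B3LYP-D3(BJ)/def2-SVP in the gas phase and the energies are given in electronic energy, unless something else is named; a barrier is counted from the reactant at its lowest located minimum. On this basis, the calculation finds a 21.1 kcal/mol barrier in electronic energy above the reactant at its lowest located minimum at ωB97M-V/def2-TZVP//B3LYP-D3(BJ)/def2-SVP in the gas phase. The next kind of energy brings in the vibrations, and the climb comes out as a 19.7 kcal/mol barrier in electronic energy with zero-point energy above the reactant at its lowest located minimum at ωB97M-V/def2-TZVP//B3LYP-D3(BJ)/def2-SVP in the gas phase. Enthalpy comes next, with a 19.8 kcal/mol barrier in enthalpy above the reactant at its lowest located minimum at ωB97M-V/def2-TZVP//B3LYP-D3(BJ)/def2-SVP in the gas phase. Free energy stands at a 19.8 kcal/mol barrier in free energy (harmonic, 1 atm) above the reactant at its lowest located minimum at ωB97M-V/def2-TZVP//B3LYP-D3(BJ)/def2-SVP in the gas phase. For the geometry's own level, going from electronic energy to free energy (harmonic, 1 atm) at B3LYP-D3(BJ)/def2-SVP in the gas phase lowers the barrier, counted from the reactant at its lowest located minimum, by 1.3 kcal/mol.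

The treatment of low modes after Grimme gives each vibration an entropy between that of a harmonic oscillator and that of a free rotor, nearer the rotor the softer the vibration, while zero-point energy and enthalpy stay harmonic. With that treatment the calculation arrives at a 19.7 kcal/mol barrier in free energy (low modes after Grimme, 1 atm) above the reactant at its lowest located minimum at ωB97M-V/def2-TZVP//B3LYP-D3(BJ)/def2-SVP in the gas phase. For the geometry's own level again, going from electronic energy to free energy (low modes after Grimme, 1 atm) at B3LYP-D3(BJ)/def2-SVP in the gas phase lowers the barrier, counted from the reactant at its lowest located minimum, by 1.5 kcal/mol. The standard state comes next, with a 19.8 kcal/mol barrier in free energy (harmonic, 1 M) above the reactant at its lowest located minimum at ωB97M-V/def2-TZVP//B3LYP-D3(BJ)/def2-SVP in the gas phase and a 19.7 kcal/mol barrier in free energy (low modes after Grimme, 1 M) above the reactant at its lowest located minimum at ωB97M-V/def2-TZVP//B3LYP-D3(BJ)/def2-SVP in the gas phase.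

The level of theory is the next thing to vary, on unchanged structures. On the geometries optimised at B3LYP-D3(BJ)/def2-SVP, the saddle point's and those of the minima on both sides, the barrier in electronic energy above the reactant at its lowest located minimum in the gas phase comes to 15.5 kcal/mol at B3LYP-D3(BJ)/def2-SVP, 10.6 kcal/mol at B3LYP-D3(BJ)/def2-TZVP, 16.0 kcal/mol at PBE0-D3(BJ)/def2-TZVP and 21.1 kcal/mol at ωB97M-V/def2-TZVP. Each shift is counted against the level of the geometries. Set against B3LYP-D3(BJ)/def2-SVP, B3LYP-D3(BJ)/def2-TZVP//B3LYP-D3(BJ)/def2-SVP lowers the barrier, counted from the reactant at its lowest located minimum, by 4.8 kcal/mol, both in electronic energy in the gas phase. Set against B3LYP-D3(BJ)/def2-SVP, PBE0-D3(BJ)/def2-TZVP//B3LYP-D3(BJ)/def2-SVP moves the barrier, counted from the reactant at its lowest located minimum, by 0.6 kcal/mol, which counts as about the same, both in electronic energy in the gas phase.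

The continuum media come last. Going from the gas phase to a conductor-like polarizable continuum model of acetonitrile at B3LYP-D3(BJ)/def2-SVP, in electronic energy, moves the barrier, counted from the reactant at its lowest located minimum, by 0.6 kcal/mol, which counts as about the same, and going from the gas phase to the SMD (solvation model based on density) continuum model of acetonitrile at B3LYP-D3(BJ)/def2-SVP, in electronic energy, moves the barrier, counted from the reactant at its lowest located minimum, by 0.5 kcal/mol, which counts as about the same. For the second solvent, going from the gas phase to a conductor-like polarizable continuum model of toluene at B3LYP-D3(BJ)/def2-SVP, in electronic energy, moves the barrier, counted from the reactant at its lowest located minimum, by 0.3 kcal/mol, which counts as about the same, and going from the gas phase to the SMD (solvation model based on density) continuum model of toluene at B3LYP-D3(BJ)/def2-SVP, in electronic energy, moves the barrier, counted from the reactant at its lowest located minimum, by 0.2 kcal/mol, which counts as about the same.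

Where does the step lead? The step has a reaction energy in electronic energy between the minima at the two ends of the path at B3LYP-D3(BJ)/def2-SVP in the gas phase that comes to 3.8 kcal/mol. The path shows a reaction energy in electronic energy between the minima at the two ends of the path at ωB97M-V/def2-TZVP//B3LYP-D3(BJ)/def2-SVP in the gas phase that comes to 4.6 kcal/mol.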